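`COC(=O)C[C:7]1=[CH:6][CH:1]=[CH:5][CH2:10][S:9](=O)(=O)[CH2:2]1`

Look at what surrounds the sulfur, S9: it carries two oxygens, and its neighbours in the ring are two methylene carbons, C10 and C2. Here is the step as drawn: `COC(=O)C[C:7]1=[CH:6][CH:1]=[CH:5][CH2:10][S:9](=O)(=O)[CH2:2]1>>COC(=O)C[C:7](/[CH:6]=[CH:1]\[CH:5]=[CH2:10])=[CH2:2].O=[S:9]=O`. The step drawn here, read from left to right, is a cheletropic loss of sulfur dioxide from a 2,7-dihydrothiepine 1,1-dioxide to a hexa-1,3,5-triene whose middle double bond is cis along the chain.

What is the molecule on the left? It is a seven-membered ring of six carbons and one sulfur. Its double bonds lie between C7 and C6 and between C1 and C5. C7 also bears a side chain, a methylene group carrying a methyl ester. C6, C1 and C5 each carry one hydrogen, and C10 and C2 each carry two.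

What stands on the right? You find two separate molecules: the open-chain triene `[CH2:10]=[CH:5]/[CH:1]=[CH:6]\[C:7](=[CH2:2])CC(=O)OC` and sulfur dioxide `O=[S:9]=O`. Which bonds are gone? C10-S9 breaks and C2-S9 breaks, and S9 leaves with its two oxygens. And what is new? C10-C5 rises to a double bond, C1-C6 rises to a double bond, and C7-C2 rises to a double bond. Meanwhile C5-C1 drops to a single bond, and C6-C7 drops to a single bond. C2 and C10 are now the two methylene ends of the chain.

Both levels are run on one set of geometries, from B3LYP-D3(BJ)/def2-SVP; electronic energies in the gas phase are used throughout; by reaction energy is meant the difference between the separate, relaxed molecules of the two sides. This step's reaction energy reads 18.6 kcal/mol at B3LYP-D3(BJ)/def2-SVP and 20.0 kcal/mol at B3LYP-D3(BJ)/def2-TZVP, a shift of +1.4 kcal/mol. Over 137 counted steps of this class, the same change of level shifts the reaction energy by +3.2 kcal/mol in the median, by +1.7 kcal/mol to +3.9 kcal/mol in eight of ten; this step is among those counted and lies under that span. With a further step of this class in hand, the reaction energy at B3LYP-D3(BJ)/def2-TZVP is estimated as the one at B3LYP-D3(BJ)/def2-SVP plus 3.2 kcal/mol, allowing 1.5 kcal/mol (how far that span reaches from its median); the margin tells how well the one level can stand in for the other in this class, not how accurate either is. This step by the rule: 18.6 kcal/mol plus 3.2 kcal/mol comes to 21.8 kcal/mol, where B3LYP-D3(BJ)/def2-TZVP gives 20.0 kcal/mol; the two values lie 1.8 kcal/mol apart, outside the margin.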